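The hydrogen member: `C[C@@:7]12CC[C@@H:3]([CH:8]=[N:6]1)[N:4]=[N:1]2>>C[C:7]1=[N:6][CH:8]=[CH:3]CC1.[N:4]#[N:1]`

The dimethoxymethyl member: `COC(OC)[C@@H]1C[C@H:3]2[CH:8]=[N:6][C@:7]1(C)[N:1]=[N:4]2>>COC(OC)[C@@H]1C[CH:3]=[CH:8][N:6]=[C:7]1C.[N:4]#[N:1]`

Taken from left to right as drawn, each of the two reactions is a retro-Diels-Alder loss of dinitrogen from the bridged adduct of an azine and an alkene or allene.

The single change between the two structures: where the hydrogen member has one hydrogen on a ring methylene carbon, the dimethoxymethyl member has a dimethoxymethyl group, a carbon with two methoxy groups on it. Left-hand side, both members: one bridged bicyclic molecule with C7, which carries a methyl group, and C3 as bridgeheads. Three bridges join them: N1 and N4, double-bonded to each other; C8 and N6, also double-bonded; and a chain of two carbons. Right-hand side, both members: two molecules, dinitrogen from N1 and N4, plus a six-membered ring made of C7, N6, C8, C3 and the two-carbon chain. Two bonds break, C7-N1 and N4-C3. Three bonds are higher in order on the right: C7-N6 rises to a double bond, C3-C8 rises to a double bond, and N1-N4 rises to a triple bond. C8-N6 drops to a single bond. Location of the changed group on the left-hand side: its ring carbon is bonded to C7, and one methylene carbon separates it from C3. On the right-hand side it stands on that same ring carbon, next to C7 and one methylene carbon from C3.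

A difference of 1.0 kcal/mol or less is too close to call; above that, the lower reaction energy is the more negative or less positive one; for both members the reaction energy is taken between the separate, relaxed molecules of the two sides, right-hand side less left-hand side; the reaction energies compared are electronic ones, for the gas phase; structures are not part of the comparison: reactants and products are those optimised at B3LYP-D3(BJ)/def2-SVP for both levels. For the reaction energy at M06-2X/def2-TZVP the calculation returns -36.3 kcal/mol for the hydrogen member and -37.8 kcal/mol for the dimethoxymethyl member; the two differ by 1.5 kcal/mol, with the dimethoxymethyl member the lower. Taken at ωB97M-V/def2-TZVP, the reaction energy is -34.3 kcal/mol in the hydrogen member's case and -35.7 kcal/mol in the dimethoxymethyl member's: a difference of 1.4 kcal/mol, and the dimethoxymethyl member lies lower. Run the dimethoxymethyl member's reaction forwards and the hydrogen member's backwards, on paper: the energy of that exchange is the dimethoxymethyl member's reaction energy less the hydrogen member's. The step from M06-2X/def2-TZVP to ωB97M-V/def2-TZVP changes the reaction energy of the hydrogen member by +2.0 kcal/mol and that of the dimethoxymethyl member by +2.1 kcal/mol; with its sign, the difference is -1.5 kcal/mol before and -1.4 kcal/mol after the change, 0.1 kcal/mol apart. For this class the count runs over 416 pairs, which draw on 385 reactions: the median sizes are 2.0 kcal/mol for the shift of a reaction energy and 0.2 kcal/mol for the change of a difference; in eight pairs out of ten the change stays at 0.3 kcal/mol or less; a lower member can be named at M06-2X/def2-TZVP in 201 pairs: at ωB97M-V/def2-TZVP the same member is lower in 183, the other in none, and the call is too close in 18; this pair is one of the pairs counted for the class. Given a further pair from this class, the difference at ωB97M-V/def2-TZVP can be put equal to the one at M06-2X/def2-TZVP, a rule that is off by 0.3 kcal/mol or less eight times out of ten; the ranking is kept in 183 of 201 ranked pairs; for a single reaction energy the median shift is 2.0 kcal/mol: at least twice a difference's 0.2 kcal/mol; agreement between the two settings is counted; the accuracy of either level is a separate matter. This pair's own difference changes by 0.1 kcal/mol between the two settings, within the rule's 0.3 kcal/mol; at M06-2X/def2-TZVP as at ωB97M-V/def2-TZVP, the lower reaction energy belongs to the dimethoxymethyl member.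

How often such an estimate holds was counted on some computed cases of the class; for further cases it may hold less often.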